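Begin with what the drawing settles, and trust nothing beyond it yet. The reaction as drawn is `CC(C)[S@@:1](=[O:6])[S:7][CH:2]1CCCC1>>CC(C)[S:1][OH:6].C1CC[C:2](=[S:7])C1`. S1 carries an isopropyl group and the oxygen O6, and it is bonded to a second sulfur, S7. S7 is bonded to C2, a carbon of the cyclopentane ring, and C2 bears the hydrogen H2.

As drawn, from left to right, this step is a syn elimination of a thiosulfinate over five centres, giving a thiocarbonyl compound and a sulfenic acid.

What has to change? H2-O6 forms, H2-C2 breaks and S7-S1 breaks. C2-S7 rises to a double bond, and S1-O6 drops to a single bond. At the transition state the reacting atoms form a ring of five atoms.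

How high should the climb be? The forecaster reasoned that the weak sulfur-sulfur bond should make this step easier than a plain sulfoxide elimination. It reasoned that the hydrogen on this secondary ring carbon should be reasonably acidic. The forecaster argued that the weak carbon-sulfur double bond would offer a limited driving force. It expected a barrier somewhat below that of a typical dialkyl sulfoxide pyrolysis. What about the balance of the whole step? The forecaster reasoned that a weak sulfur-sulfur bond and a carbon-hydrogen bond would be traded for an oxygen-hydrogen bond and a weak thiocarbonyl pi bond. It expected the products to lie above the reactant in electronic energy.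

Before any number can be trusted, which energy is meant? Unless the sentence names something else, read every energy as electronic energy at ωB97M-V/def2-TZVP on geometries from B3LYP-D3(BJ)/def2-SVP in the gas phase and every barrier as measured from the reactant at its lowest located minimum.

So what stands between reactant and saddle point? The calculation finds a barrier that comes to 27.4 kcal/mol in electronic energy above the reactant at its lowest located minimum at ωB97M-V/def2-TZVP//B3LYP-D3(BJ)/def2-SVP in the gas phase. The blind forecast of 29.0 kcal/mol for the barrier in electronic energy above the reactant at its lowest located minimum at ωB97M-V/def2-TZVP//B3LYP-D3(BJ)/def2-SVP in the gas phase turned out 1.6 kcal/mol too high, which counts as a hit.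

Is that bare figure the one to quote? Zero-point energy comes next, with a barrier that comes to 23.4 kcal/mol in electronic energy with zero-point energy above the reactant at its lowest located minimum at ωB97M-V/def2-TZVP//B3LYP-D3(BJ)/def2-SVP in the gas phase. Enthalpy brings a barrier that comes to 23.3 kcal/mol in enthalpy above the reactant at its lowest located minimum at ωB97M-V/def2-TZVP//B3LYP-D3(BJ)/def2-SVP in the gas phase. The free energy of activation is the gap in free energy between the transition state and the reactant. For that quantity the step shows a barrier that comes to 23.2 kcal/mol in free energy (harmonic, 1 atm) above the reactant at its lowest located minimum at ωB97M-V/def2-TZVP//B3LYP-D3(BJ)/def2-SVP in the gas phase. The treatment of the low modes matters too, and it yields a barrier that comes to 23.4 kcal/mol in free energy (low modes after Grimme, 1 atm) above the reactant at its lowest located minimum at ωB97M-V/def2-TZVP//B3LYP-D3(BJ)/def2-SVP in the gas phase. What does the standard state do? The harmonic treatment then brings a barrier that comes to 23.2 kcal/mol in free energy (harmonic, 1 M) above the reactant at its lowest located minimum at ωB97M-V/def2-TZVP//B3LYP-D3(BJ)/def2-SVP in the gas phase. Its counterpart for the low modes is a barrier that comes to 23.4 kcal/mol in free energy (low modes after Grimme, 1 M) above the reactant at its lowest located minimum at ωB97M-V/def2-TZVP//B3LYP-D3(BJ)/def2-SVP in the gas phase.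

Does the figure depend on the method, with the structures held fixed? One set of structures, the saddle point and the minima on both sides as optimised at B3LYP-D3(BJ)/def2-SVP, gives a barrier in electronic energy above the reactant at its lowest located minimum in the gas phase of 16.3 kcal/mol at B3LYP-D3(BJ)/def2-SVP, 18.9 kcal/mol at B3LYP-D3(BJ)/6-31G(d), 16.6 kcal/mol at PBE0-D3(BJ)/def2-SVP, 23.9 kcal/mol at PBE0-D3(BJ)/def2-TZVP and 27.4 kcal/mol at ωB97M-V/def2-TZVP.

How far does each replacement move the number? In electronic energy in the gas phase, the change from B3LYP-D3(BJ)/def2-SVP to B3LYP-D3(BJ)/6-31G(d)//B3LYP-D3(BJ)/def2-SVP raises the barrier, counted from the reactant at its lowest located minimum, by 2.6 kcal/mol. Next, in electronic energy in the gas phase, the change from B3LYP-D3(BJ)/def2-SVP to PBE0-D3(BJ)/def2-SVP//B3LYP-D3(BJ)/def2-SVP moves the barrier, counted from the reactant at its lowest located minimum, by 0.3 kcal/mol: the two values count as about the same. Then, in electronic energy in the gas phase, the change from B3LYP-D3(BJ)/def2-SVP to PBE0-D3(BJ)/def2-TZVP//B3LYP-D3(BJ)/def2-SVP raises the barrier, counted from the reactant at its lowest located minimum, by 7.6 kcal/mol.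

And where does the step lead? The path shows a -0.6 kcal/mol reaction energy in electronic energy between the minima at the two ends of the path at B3LYP-D3(BJ)/def2-SVP in the gas phase. It also shows a 7.2 kcal/mol reaction energy in electronic energy between the minima at the two ends of the path at ωB97M-V/def2-TZVP//B3LYP-D3(BJ)/def2-SVP in the gas phase. The step ends with a 15.3 kcal/mol reaction energy in electronic energy between the separate, relaxed molecules of the two sides at ωB97M-V/def2-TZVP//B3LYP-D3(BJ)/def2-SVP in the gas phase. The blind forecast of 11.0 kcal/mol for the reaction energy in electronic energy between the separate, relaxed molecules of the two sides at ωB97M-V/def2-TZVP//B3LYP-D3(BJ)/def2-SVP in the gas phase turned out 4.3 kcal/mol too low.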